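`C=C/[CH:1]=[N+:5](/C)[O-:7].N#C[C:8](C#N)=[CH2:6]`

Two bonds have to be made: C1-C6 forms and O7-C8 forms. No bond is marked as breaking. The partners are `C=C/[CH:1]=[N+:5](/C)[O-:7]` and `N#C[C:8](C#N)=[CH2:6]`, and what they give is `C=C[C@H:1]1[N:5](C)[O:7][C:8](C#N)(C#N)[CH2:6]1`.

What do the drawn structures say about the other bonds? C1-N5 drops to a single bond, and C6-C8 drops to a single bond as well. C1 carries the vinyl group, N5 a methyl group, and C8 both cyano groups, while C6 is a methylene end. The product as drawn holds a ring of five atoms.

What shape does the saddle point take? There the reacting atoms C1, N5, O7, C8 and C6 form a ring of five atoms. The saddle point and the minima on both sides were optimised at B3LYP-D3(BJ)/def2-SVP in the gas phase; every other level named below is a single point on those geometries.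

How high is the climb at the level of the geometries? A convention comes before any energy: energies are given in electronic energy at B3LYP-D3(BJ)/def2-SVP in the gas phase, unless something else is named, and a barrier is counted from the separated molecules. The optimised structures yield a 3.1 kcal/mol barrier in electronic energy above the separated molecules at B3LYP-D3(BJ)/def2-SVP in the gas phase.

What does each of the other levels make of this saddle point? The list begins with an 11.2 kcal/mol barrier in electronic energy above the separated molecules at B3LYP/6-31G(d)//B3LYP-D3(BJ)/def2-SVP in the gas phase. With the dispersion term written into the name, the single points give a 2.7 kcal/mol barrier in electronic energy above the separated molecules at B3LYP-D3(BJ)/6-31G(d)//B3LYP-D3(BJ)/def2-SVP in the gas phase. Next comes a 7.0 kcal/mol barrier in electronic energy above the separated molecules at M06-2X/6-311+G(d,p)//B3LYP-D3(BJ)/def2-SVP in the gas phase. Then there is a 9.5 kcal/mol barrier in electronic energy above the separated molecules at ωB97X-D/def2-TZVP//B3LYP-D3(BJ)/def2-SVP in the gas phase. The remaining entry is an 8.3 kcal/mol barrier in electronic energy above the separated molecules at ωB97M-V/def2-TZVP//B3LYP-D3(BJ)/def2-SVP in the gas phase.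

Where does the product lie against the two separate reactants? For the level of the geometries the calculation finds a reaction energy in electronic energy between the separate, relaxed molecules of the two sides at B3LYP-D3(BJ)/def2-SVP in the gas phase that comes to -14.5 kcal/mol. The single points supply a reaction energy in electronic energy between the separate, relaxed molecules of the two sides at B3LYP/6-31G(d)//B3LYP-D3(BJ)/def2-SVP in the gas phase that comes to -8.7 kcal/mol. Beside it stands a reaction energy in electronic energy between the separate, relaxed molecules of the two sides at B3LYP-D3(BJ)/6-31G(d)//B3LYP-D3(BJ)/def2-SVP in the gas phase that comes to -16.7 kcal/mol. Then comes a reaction energy in electronic energy between the separate, relaxed molecules of the two sides at M06-2X/6-311+G(d,p)//B3LYP-D3(BJ)/def2-SVP in the gas phase that comes to -21.9 kcal/mol. After that we have a reaction energy in electronic energy between the separate, relaxed molecules of the two sides at ωB97X-D/def2-TZVP//B3LYP-D3(BJ)/def2-SVP in the gas phase that comes to -17.7 kcal/mol. This series closes with a reaction energy in electronic energy between the separate, relaxed molecules of the two sides at ωB97M-V/def2-TZVP//B3LYP-D3(BJ)/def2-SVP in the gas phase that comes to -22.7 kcal/mol.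

How far does each barrier stand from that of the geometries' own level? Going from B3LYP-D3(BJ)/def2-SVP to B3LYP/6-31G(d)//B3LYP-D3(BJ)/def2-SVP, in electronic energy in the gas phase, raises the barrier, counted from the separated molecules, by 8.1 kcal/mol. Going from B3LYP-D3(BJ)/def2-SVP to B3LYP-D3(BJ)/6-31G(d)//B3LYP-D3(BJ)/def2-SVP, in electronic energy in the gas phase, moves the barrier, counted from the separated molecules, by 0.4 kcal/mol, which counts as about the same. Going from B3LYP-D3(BJ)/def2-SVP to M06-2X/6-311+G(d,p)//B3LYP-D3(BJ)/def2-SVP, in electronic energy in the gas phase, raises the barrier, counted from the separated molecules, by 3.9 kcal/mol. Going from B3LYP-D3(BJ)/def2-SVP to ωB97X-D/def2-TZVP//B3LYP-D3(BJ)/def2-SVP, in electronic energy in the gas phase, raises the barrier, counted from the separated molecules, by 6.4 kcal/mol. Going from B3LYP-D3(BJ)/def2-SVP to ωB97M-V/def2-TZVP//B3LYP-D3(BJ)/def2-SVP, in electronic energy in the gas phase, raises the barrier, counted from the separated molecules, by 5.2 kcal/mol.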